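In `COC[N:1]=[N+:5]=[N-:2].COC(=O)OC[C:4]#[CH:6]>>COC[n:1]1[n:5][n:2][c:4](COC(=O)OC)[cH:6]1` two bonds have to be made and none has to be broken: N1-C6 forms between the substituted nitrogen of the azide and the terminal carbon of the alkyne, and N2-C4 forms between the terminal nitrogen of the azide and the substituted carbon of the alkyne. The azide is methoxymethyl azide, a chain of three nitrogen atoms. N1 carries a methylene carbon, and that carbon carries a methoxy group; N5, in the middle of the chain, bears the formal positive charge, and N2 bears the formal negative charge. The alkyne is methyl propargyl carbonate. C6 carries one hydrogen. C4 carries a methylene carbon, which is joined through an oxygen atom to the carbonyl carbon of a methyl carbonate group. The product contains a new five-membered triazole ring. Within that ring N5 stands between N1 and N2, the triple bond between C6 and C4 has become a ring bond, and the two formal charges of the azide are gone. For this reaction's class there is a card (the numbers of one class's reactions, counted together), made from 37 reactions that we computed ourselves; as drawn, each is a 1,3-dipolar cycloaddition of an azide to an alkyne; all of them pair an azide with a terminal alkyne; for each the path counted is the one that bonds the substituted carbon of the alkyne to the terminal nitrogen of the azide. From member to member of the card the group on the azide's nitrogen and the group on the methylene carbon beside a terminal triple bond change; as drawn they differ in nothing else. Measured from the separated molecules, every barrier here is an electronic energy at ωB97M-V/def2-TZVP//B3LYP-D3(BJ)/def2-SVP in the gas phase. From 17.6 kcal/mol to 20.5 kcal/mol run the middle eight tenths of the card's barriers; the median of all is 19.4 kcal/mol. The card's test on itself: each member is left out in turn and given the median of the others; the mean absolute error is 0.8 kcal/mol, and 89% of the estimates lie within two kcal/mol. For this reaction the estimate, the median of the other members, is 19.4 kcal/mol. For this reaction the calculation gives a barrier of 16.9 kcal/mol. This reaction's barrier falls under the lower end of the span of eight of ten of the card's barriers. The estimate stands 2.5 kcal/mol too high, which is larger than the 0.8 kcal/mol that the card errs by on the mean. At the saddle point, the card has N1-C6 between 2.15 Å and 2.21 Å in eight of ten reactions and estimates 2.18 Å; calculated: 2.14 Å; the card has N2-C4 between 2.17 Å and 2.24 Å in eight of ten reactions and estimates 2.20 Å; calculated: 2.24 Å. In the calculation N2-C4 is the longer of the two forming bonds; the estimate has them equally long to within 0.03 Å.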